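Which bonds have to be made and broken in `CC[C@@:8]1([Cl:3])[N:7]=[N:4]1>>CC[C:8][Cl:3].[N:7]#[N:4]`?

The step drawn here, read from left to right, is a loss of dinitrogen from a diazirine to a carbene.

C8-N7 and C8-N4 are the two bonds that break, and no new bond appears between atoms that were apart. N7 and N4 are joined by a double bond in the reactant, and in the dinitrogen molecule they share a triple bond. The reactant is a three-membered ring made of C8, N7 and N4. C8 is the one carbon of that ring, and it carries two substituents: the chlorine Cl3 and an ethyl group. N7 and N4 carry no substituent, and no atom of the reactant bears a formal charge. In the carbene, C8 has two neighbours, Cl3 and the methylene carbon of the ethyl group, and no hydrogen.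

The zero of every barrier is the reactant at its lowest located minimum; the structures are the gas-phase ones throughout, and a solvent model is laid on them in single-point calculations; every barrier here is an electronic energy at B3LYP-D3(BJ)/def2-SVP.

In a conductor-like polarizable continuum model of acetonitrile this step's barrier is 34.3 kcal/mol; in the SMD (solvation model based on density) continuum model of acetonitrile it is 35.0 kcal/mol, a shift of +0.7 kcal/mol with the change of model.

Among the steps counted for the class, 105 in all, the shifts centre on a median of +0.6 kcal/mol, with eight of ten inside +0.1 kcal/mol to +1.0 kcal/mol; this step is one of the counted; it lies within that span.

For a further step that belongs to this class, add 0.6 kcal/mol to the value in the conductor-like model of acetonitrile, and the result estimates that step's barrier in the SMD model of acetonitrile, plus or minus 0.5 kcal/mol, the farthest that the span runs from its median; the margin tells how well the one model's barrier can stand in for the other's, nothing on either model's accuracy; more than half of the median shift is margin here (0.5 kcal/mol of 0.6 kcal/mol): the direction carries to a further step, the size much less so.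

Worked through for this step, 34.3 kcal/mol plus 0.6 kcal/mol equals 34.9 kcal/mol; computed in the SMD model of acetonitrile, the barrier is 35.0 kcal/mol, so that 0.1 kcal/mol lies between the two, inside the margin; without the 0.6 kcal/mol of the rule the gap is 0.7 kcal/mol.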